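`c1cc(/[C:2]([CH3:9])=[CH:6]/[CH:8]=[O:7])co1`

Look at H9-C9 and H9-O7, the bond to be broken and the bond to be made in `c1cc(/[C:2]([CH3:9])=[CH:6]/[CH:8]=[O:7])co1>>c1cc([C:2](=[CH2:9])/[CH:6]=[CH:8]\[OH:7])co1`. The step drawn here, read from left to right, is a [1,5] sigmatropic shift of hydrogen from a methyl group, cis to the carbonyl group, to the oxygen of an enone or enal, giving a dienol. What is the reactant? C8 is the aldehyde carbon: it bears one hydrogen, a double bond to O7 and a single bond to C6. C6 bears one hydrogen and a double bond to C2. And C2? It carries the methyl carbon C9, which holds H9 and two further hydrogens, and a furan ring of five atoms, attached through a carbon one atom removed from the ring oxygen. What changes between the two structures? H9 passes from C9 to O7. C9-C2 rises to a double bond, C2-C6 drops to a single bond, C6-C8 rises to a double bond, and C8-O7 drops to a single bond. What do you have in the product? C9 is a terminal methylene carbon on C2, O7 is a hydroxyl oxygen on C8, and across C6-C8 you find O7 and C2 cis as drawn. The zero of every barrier is the reactant at its lowest located minimum; every barrier here is an electronic energy at B3LYP-D3(BJ)/def2-SVP; a solvent model enters by single points alone, on the geometries optimised in the gas phase. The barrier of this step is 27.5 kcal/mol in the gas phase, 28.7 kcal/mol in a conductor-like polarizable continuum model of acetonitrile; that makes a shift of +1.2 kcal/mol. Across the 169 steps counted in this class, the median of the shifts is +1.1 kcal/mol, and +0.7 kcal/mol to +1.5 kcal/mol is the span of eight in ten; this step belongs to those counted and lies within that span. Should a further step of the class come up, to get the barrier in the conductor-like model of acetonitrile, add 1.1 kcal/mol to the one in the gas phase; the margin that goes with the estimate is 0.4 kcal/mol, the span's greatest distance from the median; the margin is as wide as the shift scatters in the class and says nothing of a model's accuracy. Worked through for this step, 27.5 kcal/mol plus 1.1 kcal/mol equals 28.6 kcal/mol, beside 28.7 kcal/mol computed in the conductor-like model of acetonitrile; the two lie 0.1 kcal/mol apart, inside the margin; had nothing been added, 1.2 kcal/mol would lie between the two.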